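`CCC(=O)[C:3]1=[CH:7][O:6][C:2]1(C)C>>CCC(=O)[C:3]([CH:7]=[O:6])=[C:2](C)C`

`CC(C)(C)O[C:3]1=[CH:7][O:6][C:2]1(C)C>>CC(C)(C)O[C:3]([CH:7]=[O:6])=[C:2](C)C`

As drawn, from left to right, either reaction is a four-electron ring opening of a 2H-oxete.

Same in both: the ring and everything on it, bar one group. Each reactant is a four-membered ring of one oxygen and three carbons, with one carbon-carbon double bond in it. Going round: C3 is double-bonded to C7, C7 carries a hydrogen and is bonded to O6, O6 is bonded to C2, and C2 closes back onto C3. C2 carries two methyl groups. The drawn change is shared by the propanoyl member and the tert-butoxy member: O6-C2 breaks and no new bond forms. Along the remaining chain, O6-C7 rises to a double bond, C3-C2 rises to a double bond, and C7-C3 drops to a single bond. Now the one group that differs. It sits on C3, which holds neither end of the breaking bond but is next to C2, one end of it; both ring bonds of C3 change in the drawing. The propanoyl member has a propanoyl group there, attached through its carbonyl carbon; the tert-butoxy member has a tert-butoxy group, attached through its oxygen. Both products are open chains: C7 is an aldehyde carbon on C3, and C2 is the dimethyl end of the new alkene. The propanoyl product also has a ketone carbonyl on C3, the tert-butoxy product an ether oxygen.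

One set of geometries, from B3LYP-D3(BJ)/def2-SVP, serves both kinds of energy, and the harmonic frequencies come from there too; a barrier means, for both members, the height above the reactant at its lowest located minimum; at 1.0 kcal/mol or less a gap counts as too close to call; the barriers are told at B3LYP-D3(BJ)/def2-SVP, in the gas phase, all of them; the free energies are for 298.15 K, each molecule taken as an ideal gas at 1 atm.

In electronic energy one finds a barrier of 19.7 kcal/mol for the propanoyl member and of 26.2 kcal/mol for the tert-butoxy member; between the two lies a gap of 6.5 kcal/mol, the propanoyl member being the lower.

For the propanoyl member the barrier in free energy is 17.6 kcal/mol, for the tert-butoxy member it is 24.6 kcal/mol; between the two lies a gap of 7.0 kcal/mol, the propanoyl member being the lower.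

Going from electronic energy to free energy, the barrier of the propanoyl member moves by -2.1 kcal/mol, that of the tert-butoxy member by -1.6 kcal/mol; with its sign, as the tert-butoxy member's barrier less the propanoyl member's, the gap reads +6.5 kcal/mol and then +7.0 kcal/mol: a move of 0.5 kcal/mol.

Among 368 counted pairs that 264 reactions of the class form, barriers move by 1.9 kcal/mol in the median, gaps by 0.4 kcal/mol, each taken without its sign; in eight of ten pairs the gap moves by 1.0 kcal/mol at most; the order that is called in electronic energy, in 296 pairs, stands in free energy in 282, is turned round in none and is too close to call in 14; this pair is one of those counted.

Turning to a further pair of the class, what the gap is in electronic energy serves as the estimate in free energy, and 1.0 kcal/mol is what eight of ten keep within; a single barrier is another matter: its median move, 1.9 kcal/mol, is at least twice the gap's, 0.4 kcal/mol; none of these numbers says how accurate the harmonic treatment is.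

The gap of this pair moves by 0.5 kcal/mol, which lies within the 1.0 kcal/mol of eight in ten; and the order stands: the lower barrier is the propanoyl member's in electronic energy and in free energy.

How often such an estimate holds was counted on some computed cases of the class; for further cases it may hold less often.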